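Put the step on our board, `C[C:9]#[N+:3][CH2-:6].Fc1ccc([C:7]#[CH:4])cc1>>C[C:9]1=[N:3][CH2:6][CH:4]=[C:7]1c1ccc(F)cc1`, and the forecaster's first thought would be of a strongly nucleophilic dipole facing an arylalkyne. As drawn, from left to right, this step is a 1,3-dipolar cycloaddition of a nitrile ylide to an alkyne. Partner A is `[CH2-:6][N+:3]#[C:9]C`, which bears N3, C6 and C9, and partner B is `[CH:4]#[C:7]c1ccc(F)cc1`, which bears C4 and C7.

Let us read the drawing with care. C9 carries the methyl group, and N3 stands between C9 and C6. C6 is a methylene end with a formal negative charge, next to the formally positive nitrogen. In partner B, C4 is the terminal carbon of the triple bond and C7 carries the fluorinated aryl ring. Two bonds form, C9-C7 and C6-C4. The product is drawn with a five-membered ring that keeps the aryl group.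

The forecaster reasoned, probably mistakenly, that the highest occupied orbital of partner A was concentrated on C6, whereas in a simple nitrile ylide this orbital is spread over both ends and is usually taken to be larger on the nitrile carbon, here C9. It reasoned that partner B was the electron-poorer partner, and it expected the accepting orbital to be largest at C4. The forecaster concluded that C6 attacking C4 should be the dominant interaction. C6-C4 should then be considerably advanced at the transition state, and C9-C7 should stay long. The forecaster argued that partner A was high in energy and very reactive, and it thought the electronic demand small. It assumed some added cost in free energy for the partners locking together. It expected an early transition state with bond formation still incomplete. It guessed a length for each forming bond and a figure for the barrier.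

Now we turn to the calculation. The path has a single stage, and the saddle point on it has a single imaginary frequency of 334i cm-1. We take the forming bonds one at a time. The optimised structure has C9-C7 measuring 2.49 Å at the transition state. The forecast of 2.75 Å for C9-C7 was 0.26 Å too long. For the bond at the methylene end, the computed geometry has C6-C4 measuring 2.48 Å. The forecast of 2.20 Å for C6-C4 was 0.28 Å too short. For comparison, the finished ring has C9-C7 measuring 1.50 Å at the product end of the path and C6-C4 measuring 1.50 Å.

How high is the climb to this saddle point? Unless the sentence names something else, read every energy as free energy (low modes after Grimme, 1 atm) at PBE0-D3(BJ)/def2-TZVP on geometries from B3LYP-D3(BJ)/def2-SVP in the gas phase and every barrier as measured from the complex of the two partners. The calculation gives a barrier that comes to 9.4 kcal/mol in free energy (low modes after Grimme, 1 atm) above the complex of the two partners at PBE0-D3(BJ)/def2-TZVP//B3LYP-D3(BJ)/def2-SVP in the gas phase. The blind forecast of 13.0 kcal/mol for the barrier in free energy (low modes after Grimme, 1 atm) above the complex of the two partners at PBE0-D3(BJ)/def2-TZVP//B3LYP-D3(BJ)/def2-SVP in the gas phase was 3.6 kcal/mol too high. The full step carries a reaction energy that comes to -86.9 kcal/mol in free energy (low modes after Grimme, 1 atm) between the minima at the two ends of the path at PBE0-D3(BJ)/def2-TZVP//B3LYP-D3(BJ)/def2-SVP in the gas phase.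

Next we look at the frontier orbitals of the two partners. Partner A offers the HOMO of partner A at -5.3 eV at B3LYP-D3(BJ)/def2-SVP, and partner B offers the LUMO of partner B at -1.1 eV at B3LYP-D3(BJ)/def2-SVP. The gap from the HOMO of partner A to the LUMO of partner B at B3LYP-D3(BJ)/def2-SVP, 4.2 eV, is smaller than the gap from the HOMO of partner B to the LUMO of partner A at B3LYP-D3(BJ)/def2-SVP, 6.4 eV.

We fix our terms for the electrons next: by bond order is meant the Wiberg bond order in the IAO basis, by charge the IAO charge, at B3LYP-D3(BJ)/def2-SVP. Between the partners, partner A has given up 0.15 e of charge at the transition state and partner B has taken up 0.15 e of charge at the transition state. At the methylene end we compare -0.30 e on C6 at the reactant end of the path with -0.27 e on C6 at the transition state. At the other end of the dipole we compare -0.05 e on C9 at the reactant end of the path with 0.07 e on C9 at the transition state.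

That leaves the look of the transition state. Of the bonds that form, the structure shows C9-C7 with a bond order of 0.16 and C6-C4 with a bond order of 0.22. Inside the partners we find C7-C4 with a bond order of 2.61 and C6-N3 with a bond order of 1.42. C9-C7 has covered 15% of the way to its product bond order, and C6-C4 has covered 21% of the way to its product bond order. On average the two forming bonds stand at 18% of their change in bond order, with a synchronicity of 0.84 at the transition state. The blind forecast that the transition state would be early holds: the transition state is early.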